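The ring of atoms in which the bonds change belongs to the saddle point of `N[O:1][C@@H:6]1N[NH:4][C@@H:3]1O>>N[O:1][C@@H:3](O)[CH:6]1N[NH:4]1` and runs through four atoms: C3, N4, C6 and O1. A carbon-nitrogen bond forms, a carbon-oxygen bond forms, a carbon-nitrogen bond breaks and a carbon-oxygen bond breaks: this step and the other members of its class, steps that start from one molecule, taken from two public data sets and computed anew, share this pattern of bonds. The class takes in which changing bonds share an atom and leaves out all else in a structure; in size the members go up to 9 non-hydrogen atoms.

The reactant `N[O:1][C@@H:6]1N[NH:4][C@@H:3]1O` is a neutral molecule built on a saturated ring of four atoms: the two carbons C3 and C6, and two adjacent nitrogens, N4 and an unlabelled one. C3 is bonded to N4, and C6 to the unlabelled nitrogen. Each of these two nitrogens carries one hydrogen. C3 carries one hydrogen and a hydroxyl group. C6 carries one hydrogen and the oxygen O1, which in turn carries an amino group. The bonds C6-O1 and C3-N4 break, and the bonds C6-N4 and C3-O1 form, so that O1 and N4 exchange their carbon partners. In the product `N[O:1][C@@H:3](O)[CH:6]1N[NH:4]1`, the new bond C6-N4 closes a ring of three atoms made up of C6, N4 and the unlabelled nitrogen. The new bond C3-O1 gives C3, which stands outside that ring, two oxygens: that of the hydroxyl group and O1 with its amino group.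

Both barriers count from the minimum at the reactant end of the path, at B3LYP-D3(BJ)/def2-SVP, with geometries and harmonic frequencies of that level, as an ideal gas at 298.15 K and 1 atm; in this class one molecule passes through the saddle point. A Gibbs free energy of activation adds to the electronic barrier the changes in zero-point energy, thermal enthalpy and, times minus the temperature, entropy. -3.7 kcal/mol: that is the correction of this step, whose barrier is 69.5 kcal/mol in electronic energy and 65.8 kcal/mol in free energy. Taken alone the entropy term amounts to -0.3 kcal/mol; with one molecule, translation is kept and rotation nearly so, and what changes is vibration. 104 of this class's steps give a median correction of -4.1 kcal/mol; their middle four fifths span -5.5 kcal/mol to -2.4 kcal/mol; the step told here lies inside that range. With 4.1 kcal/mol taken off, the electronic barrier met the barrier in free energy within 1.7 kcal/mol in at least four of five counted steps; the same serves for a further step of the class. Here: 65.4 kcal/mol with the median correction, 65.8 kcal/mol by the calculation: 0.4 kcal/mol apart, inside the margin.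

How often such an estimate holds was counted on some computed cases of the class; for further cases it may hold less often.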